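Which bonds change in this step, and what barrier does it have? The reaction as drawn, `CC[C:2]([N-:9][N+:1]#[C:7]C)=[C:5](C)[CH3:6]>>CC/[C:2](=[N:9]/[N:1]=[CH:7]/C)[C:5](C)=[CH2:6]`, starts from a nitrile imine in which C7 bears a methyl group and is joined to N1, N1 is joined to N9, and N9 is joined to C2. C2 bears an ethyl group and is double-bonded to C5, and C5 bears a methyl group besides C6, the methyl carbon that carries H6.

As drawn, from left to right, this step is a [1,6] shift of hydrogen from a methyl group, cis to the dipole on the far carbon of the vinyl group, to the nitrile carbon of an N-vinyl nitrile imine, giving an azine. This shift is one of two rival steps of this nitrile imine, and this calculation does not show it to beat the other, ring closure to a 4H-pyrazole.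

H6 passes from C6 to C7: H6-C7 forms and H6-C6 breaks. C6-C5 rises to a double bond, and C5-C2 drops to a single bond. C2-N9 rises to a double bond. N1-C7 is drawn triple in the reactant and double in the product. The reactant has a formal positive charge on N1 and a formal negative charge on N9; the product is drawn with neither charge. In the product, C7 carries the former H6 beside its methyl group, and C6 is a methylene end with two hydrogens.

Each barrier stands above the reactant at its lowest located minimum; all barriers rest on electronic energies from B3LYP-D3(BJ)/def2-SVP; every structure stays as optimised in the gas phase; a solvent model changes the energy alone. This step's barrier is 23.5 kcal/mol in the gas phase and 23.2 kcal/mol in a conductor-like polarizable continuum model of toluene: the change of medium shifts the barrier by -0.3 kcal/mol. Looking at all 99 counted steps of this class, a median shift of -0.3 kcal/mol is found, and a span of -0.5 kcal/mol to -0.1 kcal/mol for eight of ten; this step does not belong to those counted and lies within that span. Should a further step of the class come up, take 0.3 kcal/mol off its barrier in the gas phase to estimate the one in the conductor-like model of toluene; the margin on that is 0.2 kcal/mol, the farthest that the span runs from its median; the margin speaks of the shift alone and leaves open whether the continuum model is right; with 0.2 kcal/mol of margin on 0.3 kcal/mol, eight cases of ten share the sign of the shift, while its size runs from -0.5 kcal/mol to -0.1 kcal/mol: which way is settled, how far is not. For the step at hand, 23.5 kcal/mol less 0.3 kcal/mol gives 23.2 kcal/mol, the very value computed in the conductor-like model of toluene, to the tenth; the barrier in the gas phase, left as it is, lies 0.3 kcal/mol from the value computed in the conductor-like model of toluene.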